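Given the step `COC(=O)[C:5]1=[CH:3][C@H:2]2C[C@@H](OC)[C@@H:1]1[O:9][C:8]2=O>>COC(=O)[C:5]1=[CH:1][C@H](OC)C[CH:2]=[CH:3]1.O=[C:8]=[O:9]`, the forecaster reasoned that the lactone bridge would leave as carbon dioxide in one event. The step drawn here, read from left to right, is a retro-Diels-Alder loss of carbon dioxide from the bicyclic adduct of a 2-pyrone and an alkene. The reactant has a six-membered carbon ring spanned by a lactone bridge. The bridge runs from C1 through O9 to the carbonyl carbon C8 and on to C2. The ring has a double bond between C3 and C5, and C5 bears the ester group. A methoxy group stands on a saturated ring carbon. On the product side C1-O9 and C2-C8 are gone, so two bonds break. C5-C1 rises to a double bond, C2-C3 rises to a double bond, and C3-C5 drops to a single bond. The result is a ring diene with the ester group on C5. The departing molecule takes C8, O9 and the carbonyl oxygen on C8, and O9-C8 rises to a double bond.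

The forecaster reasoned that the release of carbon dioxide and the new conjugation would drive the step. The forecaster argued that breaking two sigma bonds in a bicyclic framework would be costly, and that heating would be needed to expel the bridge. The forecaster expected the two bonds to break out of step. The forecaster judged C1-O9 to be the weaker bond. Stretching C1-O9 should place partial positive character on C1, allylic to the C3-C5 double bond. The departing oxygen should stay on C8 as part of an incipient carbon dioxide unit. Stretching C2-C8 should place partial negative character on C2, and that charge should lean on the ester-bearing alkene through C3 and C5. The forecaster concluded that C1-O9 would be stretched further than C2-C8 at the saddle point. Both bonds should be only partly broken there, and the diene should be still incomplete, so the transition state should lie near the middle of the path.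

What follows is free energy (harmonic, 1 M) at ωB97M-V/def2-TZVP on geometries from B3LYP-D3(BJ)/def2-SVP in the gas phase wherever nothing else is named, with each barrier counted from the reactant at its lowest located minimum. Between the two sides of the step stands a reaction energy of -13.7 kcal/mol in free energy (harmonic, 1 M) between the separate, relaxed molecules of the two sides at ωB97M-V/def2-TZVP//B3LYP-D3(BJ)/def2-SVP in the gas phase. For the way up to the saddle point, the calculation gives a barrier in free energy (harmonic, 1 M) above the reactant at its lowest located minimum at ωB97M-V/def2-TZVP//B3LYP-D3(BJ)/def2-SVP in the gas phase that comes to 36.4 kcal/mol. The blind forecast of 30.0 kcal/mol for the barrier in free energy (harmonic, 1 M) above the reactant at its lowest located minimum at ωB97M-V/def2-TZVP//B3LYP-D3(BJ)/def2-SVP in the gas phase lies 6.4 kcal/mol under the calculated value.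

The two breaking bonds start as C2-C8 at 1.53 Å at the reactant end of the path and C1-O9 at 1.44 Å. The optimised saddle point has C2-C8 at 1.83 Å at the transition state. The forecast of 2.05 Å for C2-C8 is 0.22 Å longer than the calculated value. For the carbon-oxygen bond, the same structure has C1-O9 at 2.14 Å. The forecast of 2.15 Å for C1-O9 is 0.01 Å longer than the calculated value and counts as a hit.

By bond order is meant the Wiberg bond order in the IAO basis, by charge the IAO charge, at B3LYP-D3(BJ)/def2-SVP. The bond order of C2-C8 at the transition state, 0.54, is larger than that of C1-O9, 0.28. In the six-membered ring, the computed structure has a bond order of 1.31 for C2-C3 at the transition state and a bond order of 1.39 for C5-C1, beside a bond order of 1.37 for C3-C5. In the leaving unit the same point shows a bond order of 1.52 for O9-C8. Along the path the bonds change in one stage, and along the path C2-C8 lags behind C1-O9. C2-C8 stands at 42% of its change in bond order at the transition state, and C1-O9 stands at 69% of its change in bond order. The pair comes to a synchronicity of 0.76 at the transition state. On average the two breaking bonds stand at 55% of their change in bond order at the transition state. The blind forecast that the transition state would be central holds: the saddle point is central.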